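`O=[N+]([O-])/[CH:6]=[CH:7]/[CH:5]=[CH2:4].Fc1ccc(C[CH:9]=[O:3])cc1`

The nitro group stands on C6, at one end of the diene `O=[N+]([O-])/[CH:6]=[CH:7]/[CH:5]=[CH2:4]`, and C4 at the other end is a methylene end. C6 and C7 share one double bond, C5 and C4 the other. The aldehyde `Fc1ccc(C[CH:9]=[O:3])cc1` carries a fluorinated benzyl group on C9, the carbon of its C9-O3 double bond.

Which bonds can form? Two new bonds close a ring of six atoms, and the carbonyl can lie across the diene ends in two ways. The meta paths form C4-C9 and C6-O3, as in the exo meta path `O=[N+]([O-])/[CH:6]=[CH:7]/[CH:5]=[CH2:4].Fc1ccc(C[CH:9]=[O:3])cc1>>O=[N+]([O-])[C@@H:6]1[CH:7]=[CH:5][CH2:4][C@@H:9](Cc2ccc(F)cc2)[O:3]1`. The ortho paths form C6-C9 and C4-O3, as in the exo ortho path `O=[N+]([O-])/[CH:6]=[CH:7]/[CH:5]=[CH2:4].Fc1ccc(C[CH:9]=[O:3])cc1>>O=[N+]([O-])[C@H:6]1[CH:7]=[CH:5][CH2:4][O:3][C@@H:9]1Cc1ccc(F)cc1`. In all four paths C5-C7 rises to a double bond, while C4-C5, C6-C7 and C9-O3 drop to single bonds. Each pairing goes by two names with the same bonds: the endo meta path ends in `O=[N+]([O-])[C@@H]1C=CC[C@H](Cc2ccc(F)cc2)O1` and the exo meta path in `O=[N+]([O-])[C@@H]1C=CC[C@@H](Cc2ccc(F)cc2)O1`, the endo ortho path in `O=[N+]([O-])[C@@H]1C=CCO[C@@H]1Cc1ccc(F)cc1` and the exo ortho path in `O=[N+]([O-])[C@H]1C=CCO[C@@H]1Cc1ccc(F)cc1`.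

Which path should have the smallest barrier? From the structures the forecaster reasoned that C4 would be the most electrophilic site of the diene and should take the oxygen O3. It reasoned that C9 would go best with C6. The forecaster argued that the meta pairing would set electrophilic C9 onto electrophilic C4, and that both meta transition states should lie clearly higher. The forecaster expected that the endo arrangement would gain attractive contacts and lie below exo for both pairings. The barriers were expected to run endo ortho, exo ortho, endo meta, exo meta in rising order.

Unless the sentence names something else, read every energy as electronic energy at ωB97M-V/def2-TZVP on geometries from B3LYP-D3(BJ)/def2-SVP in the gas phase and every barrier as measured from the separated molecules. The blind forecast that the barriers would rise in the order the endo ortho path, the exo ortho path, the endo meta path and the exo meta path holds as far as the calculation tells them apart: in rising order of the barrier in electronic energy above the separated molecules at ωB97M-V/def2-TZVP//B3LYP-D3(BJ)/def2-SVP in the gas phase: the endo ortho path, 20.7 kcal/mol, and the exo ortho path, 20.9 kcal/mol, about the same; the endo meta path, 25.6 kcal/mol, and the exo meta path, 26.2 kcal/mol, about the same.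

What do the saddle points look like? For bonds and charges, by bond order is meant the Wiberg bond order in the IAO basis, by charge the IAO charge, at B3LYP-D3(BJ)/def2-SVP. The reacting atoms form a ring of six atoms at each transition state, and the transition state is central in all four paths.

On the ortho side, the optimised structures have lengths of 2.11 Å for C6-C9 and 1.94 Å for C4-O3 at the transition state of the endo ortho path. The second ortho structure has lengths of 2.16 Å for C6-C9 and 1.93 Å for C4-O3 at the transition state of the exo ortho path. There, at the transition state of the exo ortho path, C4-O3 and C6-C9 are about equally far along.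

On the meta side, the optimised structures have lengths of 2.02 Å for C4-C9 and 1.99 Å for C6-O3 at the transition state of the exo meta path. The second meta structure has lengths of 1.97 Å for C4-C9 and 2.04 Å for C6-O3 at the transition state of the endo meta path. There, at the transition state of the endo meta path, C4-C9 is further along than C6-O3.

What does the methylene end carry at these points? The ortho paths place -0.09 e on C4 at the transition state of the endo ortho path and -0.09 e on C4 at the transition state of the exo ortho path. The meta paths place -0.27 e on C4 at the transition state of the endo meta path and -0.28 e on C4 at the transition state of the exo meta path.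

How do the barriers stand pair by pair? In the calculation, the barrier in electronic energy above the separated molecules at ωB97M-V/def2-TZVP//B3LYP-D3(BJ)/def2-SVP in the gas phase of the exo ortho path and that of the endo ortho path lie 0.2 kcal/mol apart, which counts as about the same. The endo ortho path and the exo ortho path lie too close to name a winner. Between the two endo paths, the barrier in electronic energy above the separated molecules at ωB97M-V/def2-TZVP//B3LYP-D3(BJ)/def2-SVP in the gas phase of the endo meta path lies 4.9 kcal/mol above that of the endo ortho path. The four paths span a range of 5.5 kcal/mol between the lowest and the highest value of the barrier in electronic energy above the separated molecules at ωB97M-V/def2-TZVP//B3LYP-D3(BJ)/def2-SVP in the gas phase in the series.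

Now the products. In rising order of the reaction energy in electronic energy between the separate, relaxed molecules of the two sides at ωB97M-V/def2-TZVP//B3LYP-D3(BJ)/def2-SVP in the gas phase: the exo meta path, -32.6 kcal/mol; the endo meta path, -29.8 kcal/mol, and the exo ortho path, -29.0 kcal/mol, about the same; the endo ortho path, -27.5 kcal/mol.

Does the reaction energy go along with the barrier here?

Among the four paths, in every pair that differs in both, the lower barrier in electronic energy above the separated molecules at ωB97M-V/def2-TZVP//B3LYP-D3(BJ)/def2-SVP in the gas phase goes with the higher reaction energy between the separate, relaxed molecules of the two sides; in one further pair the barrier differs though the reaction energy does not.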